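The reactant side holds one molecule, `C1[C@@H]2N[C@@H]2[CH2:9][O:7]1`. It is bicyclic: a five-membered ring with one oxygen atom shares a carbon-carbon edge with a three-membered ring that contains a nitrogen atom. O7 is the ring oxygen. C9 is a methylene carbon next to it, bonded to O7 on one side and to a carbon of the three-membered ring on the other, and it bears the two hydrogen atoms H9a and H9b.

What does the drawing show on the other side? The whole step reads `C1[C@@H]2N[C@@H]2[CH2:9][O:7]1>>C1[C@@H]2N[C@@H]2[C-:9]=[O+:7]1.[H][H]`. C9-H9a breaks and C9-H9b breaks, and H9a-H9b forms, so that both hydrogen atoms leave the same carbon as dihydrogen. The bicyclic skeleton stays, with C9 drawn with a negative formal charge and O7 with a positive one, and O7-C9 rises to a double bond.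

Where do the two products stand when the path ends? In the calculation, at the product end of the path the product molecules lie side by side in one complex.

What sits on the four named atoms at the three places?

Reactant end of the path, transition state, product end: in that order, the named atoms' IAO charges, at B3LYP-D3(BJ)/def2-SVP, in e: O7 -0.40, -0.28, -0.22; C9 -0.05, -0.02, -0.02; H9a 0.11, -0.09, -0.02; H9b 0.14, 0.14, 0.01.

Which atom has changed toward the negative side on the climb? H9a is one of the two hydrogen atoms of the methylene group, and among the named atoms H9a has become more negative by 0.20 e on the way to the transition state, more than any other. Which atom has changed the other way? O7 is the ring oxygen beside the carbon that gives up its hydrogen atoms, and among the named atoms O7 has become more positive by 0.12 e on the way to the transition state, more than any other. How far along is this redistribution at the saddle point? Computed over the path, about half of the shift in charge on the named atoms is done by the transition state.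

How do the four bonds stand at the same three places?

The Wiberg bond orders (IAO basis, at B3LYP-D3(BJ)/def2-SVP) of the bonds that change, each at the reactant end of the path, at the transition state and at the product end: H9a-H9b 0.00, 0.41, 0.98; C9-H9a 0.93, 0.43, 0.02; C9-H9b 0.94, 0.54, 0.02; O7-C9 0.97, 1.26, 1.49.

Which motion carries the molecule over the top? Three of the named atoms, C9, H9a and H9b, form a ring at the transition state, and O7-C9 lies outside that ring. The frequency analysis shows that the transition state has a single imaginary frequency of 877i cm-1; of the stretching of the three forming and breaking bonds in that mode C9-H9a and C9-H9b make up the largest shares, 36% and 35%.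

How high is the climb? For this loss of dihydrogen from one carbon atom the calculation gives a barrier of 89.7 kcal/mol in electronic energy above the minimum at the reactant end of the path at ωB97M-V/def2-TZVP//B3LYP-D3(BJ)/def2-SVP in the gas phase.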